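Which bonds change in the reaction `COC(=O)[C:5]1=[C:3]([N+](=O)[O-])[CH2:2][S:4](=O)(=O)[CH2:6]1>>COC(=O)[C:5]([C:3]([N+](=O)[O-])=[CH2:2])=[CH2:6].O=[S:4]=O`, and how high is the barrier?

Two bonds have to break, C2-S4 and C6-S4, and no pair of atoms that stands apart in the reactant becomes bonded. What is made instead is a second carbon-carbon double bond. C2-C3 rises to a double bond. C5-C6 rises to a double bond. C3-C5 drops to a single bond.

The reactant is a five-membered ring, read round as S4, C2, C3, C5, C6 and back to S4. S4 carries two oxygens and is bonded to the two methylene carbons C2 and C6. The ring's one carbon-carbon double bond lies between C3 and C5, with neither of these atoms bonded to S4. C3 bears the nitro group, and C5 bears the methyl ester group. The two carbon ends of the sulfone are therefore different: C2 stands next to the nitro-bearing carbon, C6 next to the ester-bearing carbon, so C2-S4 and C6-S4 are two distinct bonds.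

Of the five ring bonds, two are lost and three stay, each of these three with a changed bond order. The four carbons C2, C3, C5 and C6 stay connected as an open chain, a diene with a methylene group at each end and its two substituents on the inner carbons C3 and C5. No hydrogen moves: C2 and C6 each keep their two hydrogens. The nitro group stays on C3 and the ester group on C5. S4 leaves with its two oxygens as sulfur dioxide, bonded to no carbon. One molecule thus becomes two. What remains is the height of the barrier.

Energies are electronic, at B3LYP-D3(BJ)/def2-SVP; the barrier is counted from the minimum at the reactant end of the path; each number in a solvent rests on single points at the gas-phase geometries and is set against the gas phase; 0.5 kcal/mol or less counts as about the same. The step has a barrier of 19.9 kcal/mol in the gas phase. With the conductor-like model, acetonitrile raises the barrier by 1.3 kcal/mol; toluene raises it by 0.9 kcal/mol. With SMD, acetonitrile raises the barrier by 1.7 kcal/mol; toluene raises it by 1.0 kcal/mol. The conductor-like model and SMD lie within 0.5 kcal/mol of each other in the barrier, for each solvent. By charge is meant the IAO charge. The labelled atoms are the ring atoms as drawn, S4, C2, C3, C5 and C6: C2-S4 and C6-S4 break, C2-C3 rises to a double bond, C5-C6 rises to a double bond and C3-C5 drops to a single bond. At the transition state the labelled atoms bear 0.63 e less charge, signs aside, than at the reactant end of the path. In every 100 steps computed alike whose labelled atoms bear over 0.10 e less charge, signs aside, at the transition state, acetonitrile in the conductor-like model lowers the barrier in 31, raises it in 33 and leaves it about the same in 36: this step belongs to the 33 with the higher barrier; in SMD acetonitrile raises this step's barrier. This step's gas-phase barrier is better taken from ωB97M-V/def2-TZVP, which on the same geometries gives 33.7 kcal/mol.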